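In `CC[C:7](C)=[C:8]=O.CC(C)C=[C:4]=[O:1]>>CC[C@@:7]1(C)[C:8](=O)[O:1]/[C:4]1=C\C(C)C` two bonds have to be made, C7-C4 and C8-O1. C7-C8 drops to a single bond, and C4-O1 drops to a single bond. The step drawn here, read from left to right, is a [2+2] cycloaddition of two ketenes to a 4-alkylidene beta-lactone (the diketene type).

Start with the partners. In `CC[C:7](C)=[C:8]=O` the end carbon C7 carries an ethyl group and a methyl group, C8 is the middle carbon of the ketene, and the oxygen on C8 sits at the other end. In `CC(C)C=[C:4]=[O:1]` the middle carbon is C4, its oxygen is O1, and the carbon at the other end carries one hydrogen and an isopropyl group.

The two ketenes give different parts of themselves to the new ring. The first gives both of its carbons, C7 and C8, and its oxygen stays outside the ring as a carbonyl oxygen. The second gives C4 and O1, and the carbon with the isopropyl group stays outside the ring, double-bonded to C4. The product `CC[C@@:7]1(C)[C:8](=O)[O:1]/[C:4]1=C\C(C)C` holds a four-membered ring. In that ring C7 carries four carbons: the ethyl carbon, the methyl carbon, C8 and C4. C8 keeps its carbonyl oxygen and gains O1 as a neighbour, which makes an ester group inside the ring.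

Three things are open. How high is the climb? Where along the path does the transition state lie? And do C7-C4 and C8-O1 form together, or one after the other?

A note on the numbers: what follows is electronic energy at B3LYP-D3(BJ)/def2-SVP in the gas phase wherever nothing else is named, with each barrier counted from the complex of the two partners. Bond orders are Wiberg bond orders in the IAO basis and charges are IAO charges.

Now follow the path from the reactant end. The two gaps to watch are C7-C4 and C8-O1, the two places where new bonds form. At 2% of the stretch of the path in which the bonds change the electronic energy at B3LYP-D3(BJ)/def2-SVP in the gas phase is 8.2 kcal/mol above the complex of the two partners, with C7-C4 at 2.48 Å (bond order 0.09), C8-O1 at 2.85 Å (0.02).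

Next, go to the top of the climb and look at the same two gaps. The transition state lies at 46% of the stretch of the path in which the bonds change, and judged by how far the bond changes have come, the transition state is central. At 46% of the stretch of the path in which the bonds change the electronic energy at B3LYP-D3(BJ)/def2-SVP in the gas phase is 19.7 kcal/mol above the complex of the two partners, with C7-C4 at 1.67 Å (bond order 0.69), C8-O1 at 2.44 Å (0.13).

For the height of this climb, the calculation finds a barrier in electronic energy above the complex of the two partners at B3LYP-D3(BJ)/def2-SVP in the gas phase that comes to 19.7 kcal/mol. Right beside it stands a barrier in electronic energy above the complex of the two partners at ωB97M-V/def2-TZVP//B3LYP-D3(BJ)/def2-SVP in the gas phase that comes to 19.3 kcal/mol.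

That leaves the question of how the two new bonds share the work. Each one can be followed on its own, from the saddle point outward. C7-C4 is further along than C8-O1 at the transition state. Taking each bond along the path, C7-C4 reaches half of its change at 34% of the stretch of the path in which the bonds change, and C8-O1 reaches half of its change at 72% of that stretch. As for the sequence over the whole path, along the path C8-O1 lags behind C7-C4, and the path runs in one stage.

Past the top, look once more at the two gaps in the ring. At 99% of the stretch of the path in which the bonds change the electronic energy at B3LYP-D3(BJ)/def2-SVP in the gas phase is 11.8 kcal/mol below the complex of the two partners, with C7-C4 at 1.51 Å (bond order 0.95), C8-O1 at 1.43 Å (0.92). The point at 99% of that stretch is not the path's end: its energy stands 17.0 kcal/mol above the minimum at the product end of the path. The step as a whole carries a reaction energy of -28.8 kcal/mol in electronic energy between the minima at the two ends of the path at B3LYP-D3(BJ)/def2-SVP in the gas phase.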